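Which bonds change in this step, atom by atom, and what becomes of its barrier?

Start with the groups at the reacting atoms, as drawn in `Fc1c(F)c(F)c([C:4]2=[CH:8][C@@H:9]3[CH:3]=[CH:2][C@H:1]2[CH2:5][CH2:10]3)c(F)c1F>>Fc1c(F)c(F)c(-[c:4]2[cH:8][cH:9][cH:3][cH:2][cH:1]2)c(F)c1F.[CH2:5]=[CH2:10]`.

The step drawn here, read from left to right, is a retro-Diels-Alder loss of an alkene from a bicyclooctadiene to an arene.

The reactant has two bridgehead carbons, C1 and C9, and each carries one hydrogen and no other substituent. Three bridges join them. One is made of C4 and C8, linked by a double bond. Another is made of C2 and C3, also linked by a double bond. The third is the saturated pair of methylene carbons C5 and C10, each with two hydrogens. C1 is bonded to C2, C4 and C5, while C9 is bonded to C3, C8 and C10.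

The pentafluorophenyl group stands on C4, and C8, C2 and C3 each carry a hydrogen. The bridgehead C1 therefore has the carbon with the pentafluorophenyl group as a neighbour, and the bridgehead C9 has C8 with its hydrogen in the matching place.

Two bonds break: C1-C5 and C9-C10. C5-C10 rises to a double bond, and this pair of carbons leaves as ethylene. C1, C2, C3, C9, C8 and C4 make up the six-membered ring of the other product, pentafluorobiphenyl. In the reactant, C8-C4 and C2-C3 are the double bonds of that ring, and C9-C8, C9-C3, C4-C1 and C1-C2 are its single bonds. In the product, all six are bonds of a benzene ring.

Nothing was optimised in a solvent model: the gas-phase geometries are kept, and the energy in such a model is computed on them as they are; the level is B3LYP-D3(BJ)/def2-SVP throughout, and the kind of energy is electronic; the zero of every barrier is the reactant at its lowest located minimum.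

This step's barrier stands at 29.7 kcal/mol in the gas phase and at 29.3 kcal/mol in a conductor-like polarizable continuum model of toluene: a change of -0.4 kcal/mol.

Across the 158 steps counted in this class, the barrier shifts by a median of -0.4 kcal/mol, in eight of ten steps by -0.6 kcal/mol to -0.1 kcal/mol; this step is one of the counted; it lies within that span.

With a further step of the class in view, the class's rule gives that step's barrier in the conductor-like model of toluene as the one in the gas phase less 0.4 kcal/mol, the margin being 0.3 kcal/mol, the span's greatest distance from the median; the margin takes up the spread of the shift: how near a continuum model comes to a real solvent is another matter; more than half of the median shift is margin here (0.3 kcal/mol of 0.4 kcal/mol): the direction carries to a further step, the size much less so.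

For the step at hand, 29.7 kcal/mol less 0.4 kcal/mol gives 29.3 kcal/mol, the very value computed in the conductor-like model of toluene, to the tenth; had nothing been taken off, 0.4 kcal/mol would lie between the two.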